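`COc1ccc([C:4]#[N+:3][CH2-:8])cc1.CO[CH:7]=[CH2:2]`

Read the drawing with me and you find a para-methoxyphenyl group on C4 and a methoxy group on C7: `COc1ccc([C:4]#[N+:3][CH2-:8])cc1.CO[CH:7]=[CH2:2]>>COc1ccc([C:4]2=[N:3][CH2:8][CH2:2][C@@H:7]2OC)cc1`. The step drawn here, read from left to right, is a 1,3-dipolar cycloaddition of a nitrile ylide to an alkene. What do you see in the ylide? Its chain runs from C4 through N3 to C8: C4 is triply bonded to N3, N3 bears a formal positive charge, and C8 is a methylene end with a formal negative charge. And its partner? That is methyl vinyl ether, with C7 as the alkene carbon that holds the methoxy oxygen and one hydrogen, and C2 as the methylene end of the double bond. Which bonds have to form? Two of them: C4-C7 joins the aryl-bearing carbon of the ylide to the oxygen-bearing carbon of the alkene, and C8-C2 joins the two methylene ends. What becomes of the alkene? C7-C2 drops to a single bond. Now look across the arrow. The carbon-nitrogen triple bond of the ylide is drawn there as a double bond, and neither formal charge remains. The product is a five-membered ring of four carbons and one nitrogen, a cyclic imine. In it, C7 is a stereocentre, drawn as a single configuration. No structure was relaxed in a solvent model: each such model acts on the gas-phase geometries as they are; the level is B3LYP-D3(BJ)/def2-SVP throughout, and the kind of energy is electronic; the zero of every barrier is the separated molecules. This step has a barrier of 6.1 kcal/mol in the gas phase and one of 7.4 kcal/mol in a conductor-like polarizable continuum model of toluene: a change of +1.3 kcal/mol. With 166 steps of this class counted, the same change of medium shifts the barrier by +1.0 kcal/mol in the median, and by +0.5 kcal/mol to +1.5 kcal/mol in eight of ten; this step belongs to those counted and lies within that span. For a further step that belongs to this class, the barrier in the gas phase plus 1.0 kcal/mol serves as the estimate of the one in the conductor-like model of toluene; that estimate has a margin of 0.5 kcal/mol (so far does the span reach from its median); the margin tells how well the one medium's barrier can stand in for the other's, nothing on the continuum model's accuracy. Worked through for this step, 6.1 kcal/mol plus 1.0 kcal/mol equals 7.1 kcal/mol; the barrier computed in the conductor-like model of toluene is 7.4 kcal/mol, so that 0.3 kcal/mol lies between the two, inside the margin; with nothing added the gap would be 1.3 kcal/mol.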